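Student: How high is the barrier when these two molecules close a ring, and what does the transition state look like?

Tutor: Let me begin with what a forecaster thought on seeing only the drawn structures. The forecaster pictured a cycloaddition in which a four-carbon unit meets a two-atom partner. It reasoned that the nitrogen-oxygen double bond is polarized and weakly bound, so that the reaction should be facile and should release a good deal of energy. The forecaster concluded that the barrier should be small. It reasoned further that the product should lie a long way beneath the reactants, so the transition state should come early and should still have long forming bonds. On the two new bonds, the forecaster argued that the fluorine would make its carbon a poorer donor toward oxygen. The carbon-oxygen contact was therefore expected to be the longer of the two, and the carbon-nitrogen contact was expected to be somewhat shorter.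

Now the structures themselves, so that the labels are clear. To name the molecules, partner A is `[CH2:8]=[CH:6]/[CH:9]=[CH:1]/F`, which bears C1, C6, C8 and C9, and partner B is `C[N:5]=[O:7]`, which bears N5 and O7. The whole change is `F/[CH:1]=[CH:9]/[CH:6]=[CH2:8].C[N:5]=[O:7]>>C[N:5]1[CH2:8][CH:6]=[CH:9][C@H:1](F)[O:7]1`. C8 is the unsubstituted methylene end of the carbon chain and C1 is the end that carries the fluorine. C8-N5 forms and C1-O7 forms, and with these a six-membered ring closes in the product. In the drawn structures C8-C6 drops to a single bond, C9-C1 drops to a single bond, C6-C9 rises to a double bond, and N5-O7 drops to a single bond. At the saddle point the reacting atoms make a ring of six atoms, in the exo arrangement.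

Take the geometry next, one new bond at a time. The optimised saddle point has C8-N5 at 1.97 Å at the transition state. For this contact, the forecast of 2.15 Å for C8-N5 came out 0.18 Å too long. The other closing contact is found as C1-O7 at 2.24 Å. The forecast of 2.25 Å for C1-O7 came out 0.01 Å too long, which counts as a hit. For reference, the finished ring shows C8-N5 at 1.46 Å at the product end of the path and C1-O7 at 1.41 Å.

How far have the bonds come at that point? A word on the measure is needed: the bond orders are of Wiberg's kind, in the IAO basis and the charges are IAO charges, at B3LYP-D3(BJ)/def2-SVP. By this measure C8-N5 stands at 47% of its change in bond order at the transition state, and C1-O7 stands at 27% of its change in bond order. Over the pair, the two forming bonds have made 37% of their change in bond order on average. On the place of the saddle point along the path, the blind forecast that the transition state would be early holds: the saddle point is early.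

That leaves your question about the height. The convention comes beforehand: barriers are counted from the separated molecules; unless something else is named they are given in electronic energy, in the gas phase, at ωB97M-V/def2-TZVP//B3LYP-D3(BJ)/def2-SVP. Splitting the climb into its parts, the calculation asks for 20.8 kcal/mol of electronic energy to distort partner A into its transition-state shape at B3LYP-D3(BJ)/def2-SVP in the gas phase. The other molecule needs 3.4 kcal/mol of electronic energy to distort partner B into its transition-state shape at B3LYP-D3(BJ)/def2-SVP in the gas phase. Set against these costs is an electronic interaction energy of -13.5 kcal/mol between the two distorted partners at the transition state at B3LYP-D3(BJ)/def2-SVP in the gas phase. The geometry level itself yields a 10.6 kcal/mol barrier in electronic energy above the separated molecules at B3LYP-D3(BJ)/def2-SVP in the gas phase. Across the whole step the computed balance is a reaction energy of -42.4 kcal/mol in electronic energy between the separate, relaxed molecules of the two sides at ωB97M-V/def2-TZVP//B3LYP-D3(BJ)/def2-SVP in the gas phase. The climb you asked about comes out as a 20.8 kcal/mol barrier in electronic energy above the separated molecules at ωB97M-V/def2-TZVP//B3LYP-D3(BJ)/def2-SVP in the gas phase. Concerning that height, the blind forecast of 13.0 kcal/mol for the barrier in electronic energy above the separated molecules at ωB97M-V/def2-TZVP//B3LYP-D3(BJ)/def2-SVP in the gas phase came out 7.8 kcal/mol too low.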